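Which bonds change in `C1CC([C:3]#[C:2][CH2:1][O:5][CH:6]=[CH2:7])C1>>C1CC([C:3]([CH2:7][CH:6]=[O:5])=[C:2]=[CH2:1])C1`, and how high is the barrier of this step?

Start with what has to be made and broken: C7-C3 is the new carbon-carbon bond, and O5-C1 is the carbon-oxygen bond that breaks. As drawn, from left to right, this step is a propargyl Claisen-type [3,3]-sigmatropic rearrangement to an allene.

Now take the reactant, `[CH2:7]=[CH:6][O:5][CH2:1][C:2]#[C:3]C1CCC1`, piece by piece. O5 is an ether oxygen with two carbon neighbours. On one side stands C6, which carries one hydrogen and is doubly bonded to C7, a terminal methylene carbon; these two carbons make up the vinyl group. On the other side stands C1, a methylene carbon joined to C2. C2 and C3 are the two carbons of the triple bond. Besides C2, C3 carries a cyclobutane ring, attached through one of its four ring carbons, and none of the bonds of that ring changes in this step.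

The reacting atoms therefore form a chain that runs C7, C6, O5, C1, C2, C3, and its two ends are the atoms that become bonded. The other bonds of the chain change as well. C6-O5 rises to a double bond, and C7-C6 drops to a single bond. C1-C2 rises to a double bond. C2-C3, a triple bond in the reactant, is a double bond in the product. At the saddle point the reacting atoms form a ring of six atoms.

What is new in the product, `[CH2:1]=[C:2]=[C:3]([CH2:7][CH:6]=[O:5])C1CCC1`, is an aldehyde group at C6 and an allene running from C1 through C2 to C3, with C1 as its methylene end; C3 now bears the cyclobutane ring and C7.

Gas phase, electronic energies, barriers from the reactant at its lowest located minimum; the geometries come from B3LYP-D3(BJ)/def2-SVP. From B3LYP-D3(BJ)/def2-SVP to B3LYP-D3(BJ)/def2-TZVP this step's barrier goes from 27.9 kcal/mol to 26.6 kcal/mol: by -1.3 kcal/mol. Of its class 112 steps are computed alike: for them that move has a median of -1.1 kcal/mol, and eight of ten lie between -1.8 kcal/mol and +0.3 kcal/mol: this step lies inside that span. In eight of ten or more of these steps the class's median, added to the barrier at B3LYP-D3(BJ)/def2-SVP, gave the barrier at B3LYP-D3(BJ)/def2-TZVP to within 1.4 kcal/mol: on a next step of the class computed alike allow for that much. Held against this step: the sum, 26.8 kcal/mol, lies 0.2 kcal/mol from the barrier at B3LYP-D3(BJ)/def2-TZVP, 26.6 kcal/mol: inside the allowance.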